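`C[S@@:3](=O)[O:6][CH2:2][C:1]#[C:8]c1ccco1`

The drawing puts a furan ring on the alkyne carbon C8 and a methyl group on the sulfur S3: `C[S@@:3](=O)[O:6][CH2:2][C:1]#[C:8]c1ccco1>>C[S@@:3](=O)(=[O:6])[C:8](c1ccco1)=[C:1]=[CH2:2]`. The step drawn here, read from left to right, is a [2,3] rearrangement of a propargyl sulfinate to an allenyl sulfone.

On the left, S3 also carries an oxygen drawn double and, on a single bond, O6. From O6 the chain runs to the methylene carbon C2 and on to the alkyne carbon C1. The furan ring is attached to C8 through the carbon next to its ring oxygen. On the right, S3 sits on C8 and carries two oxygens drawn double, O6 being one of them, and the carbon chain is an allene running from C8 through C1 to a terminal methylene at C2. The new bond is C8-S3, and C2-O6 breaks. O6-S3 rises to a double bond, and so does C1-C2. C8-C1, a triple bond on the left, is a double bond on the right. At the saddle point the reacting atoms S3, O6, C2, C1 and C8 form a ring of five atoms.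

Every structure stays as optimised in the gas phase; a solvent model changes the energy alone; barriers are told in electronic energy, at B3LYP-D3(BJ)/def2-SVP; each barrier stands above the reactant at its lowest located minimum. The barrier of this step is 36.3 kcal/mol in the gas phase, 35.5 kcal/mol in a conductor-like polarizable continuum model of toluene; the shift with the change of medium is -0.8 kcal/mol. Looking at all 79 counted steps of this class, eight of ten shifts lie from -1.6 kcal/mol to -0.7 kcal/mol, around a median of -1.0 kcal/mol; this step, itself counted, lies within that span. With a further step of the class in view, to get the barrier in the conductor-like model of toluene, take 1.0 kcal/mol off the one in the gas phase, plus or minus 0.6 kcal/mol, the span's greatest distance from the median; the margin is on the shift alone, not on how true the continuum model is; with 0.6 kcal/mol of margin on 1.0 kcal/mol, eight cases of ten share the sign of the shift, while its size runs from -1.6 kcal/mol to -0.7 kcal/mol. For the step at hand, 36.3 kcal/mol less 1.0 kcal/mol gives 35.3 kcal/mol, beside 35.5 kcal/mol computed in the conductor-like model of toluene; the gap, 0.2 kcal/mol, lies inside the margin; the barrier in the gas phase, left as it is, lies 0.8 kcal/mol from the value computed in the conductor-like model of toluene.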